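`CC(=O)[C:2]#[N+:4][O-:1].CS[CH:3]=[CH2:7]`

Let us start at the board with the bonds that have to change. C2-C7 forms and O1-C3 forms; nothing breaks outright. Here is the whole step: `CC(=O)[C:2]#[N+:4][O-:1].CS[CH:3]=[CH2:7]>>CS[C@H:3]1[O:1][N:4]=[C:2](C(C)=O)[CH2:7]1`. The first partner, `CC(=O)[C:2]#[N+:4][O-:1]`, carries an acetyl group on C2, and C2 is joined to N4, which bears the formal positive charge, with the negatively charged O1 at the end of the chain. The second partner, `CS[CH:3]=[CH2:7]`, has a methylthio group on C3 and a bare methylene end at C7. So O1 goes to the carbon that holds sulfur, and C2 goes to the methylene carbon. As drawn, C2-N4 drops to a double bond and C7-C3 drops to a single bond. The product `CS[C@@H:3]1[CH2:7][C:2](C(C)=O)=[N:4][O:1]1` is a five-membered ring with the acetyl group still on C2 and the methylthio group on C3, next to the ring oxygen.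

At the saddle point the reacting atoms form a ring of five atoms. We found that saddle point, and the minima on both sides of it, by optimisation at B3LYP-D3(BJ)/def2-SVP; every other level we look at is a single point on those same structures.

Now we need energies, and a convention for them: energies are given in electronic energy at B3LYP-D3(BJ)/def2-SVP in the gas phase, unless something else is named, and a barrier is counted from the separated molecules. How high is the climb for these two molecules? At the geometry's own level we get a 1.2 kcal/mol barrier in electronic energy above the separated molecules at B3LYP-D3(BJ)/def2-SVP in the gas phase. What comes back on the product side? The computed value is a -48.6 kcal/mol reaction energy in electronic energy between the separate, relaxed molecules of the two sides at B3LYP-D3(BJ)/def2-SVP in the gas phase.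

What does the number look like at the next level on our board? There the single points give a 7.6 kcal/mol barrier in electronic energy above the separated molecules at B3LYP/def2-SVP//B3LYP-D3(BJ)/def2-SVP in the gas phase. As for the difference, set against B3LYP-D3(BJ)/def2-SVP, B3LYP/def2-SVP//B3LYP-D3(BJ)/def2-SVP raises the barrier, counted from the separated molecules, by 6.4 kcal/mol, both in electronic energy in the gas phase. For the overall step this level has a -42.4 kcal/mol reaction energy in electronic energy between the separate, relaxed molecules of the two sides at B3LYP/def2-SVP//B3LYP-D3(BJ)/def2-SVP in the gas phase.

And the third level? On the same structures we find a 6.0 kcal/mol barrier in electronic energy above the separated molecules at ωB97X-D/def2-SVP//B3LYP-D3(BJ)/def2-SVP in the gas phase. The product side comes out as a -54.5 kcal/mol reaction energy in electronic energy between the separate, relaxed molecules of the two sides at ωB97X-D/def2-SVP//B3LYP-D3(BJ)/def2-SVP in the gas phase. We close the board with the last difference: set against B3LYP-D3(BJ)/def2-SVP, ωB97X-D/def2-SVP//B3LYP-D3(BJ)/def2-SVP raises the barrier, counted from the separated molecules, by 4.8 kcal/mol, both in electronic energy in the gas phase.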